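`c1ccc([C:5]#[N+:3][CH2-:8])cc1.COC[C:1]#[N:7]>>COC[C:1]1=[N:7][CH2:8][N:3]=[C:5]1c1ccccc1`

`c1ccc([C:5]#[N+:3][CH2-:8])cc1.c1coc([C:1]#[N:7])n1>>c1ccc([C:5]2=[N:3][CH2:8][N:7]=[C:1]2c2ncco2)cc1`

One class holds both reactions shown: taken from left to right as drawn, either one is a 1,3-dipolar cycloaddition of a nitrile ylide to a cyano group.

One group is swapped between the two reactions, on C1: the methoxymethyl member has a methoxymethyl group there, the oxazol-2-yl member an oxazol-2-yl group. Left-hand side, both members: two molecules. One is the nitrile ylide, with a phenyl group on C5, a triple bond from C5 to N3, a positive charge on N3, and a negatively charged methylene carbon C8 bonded to N3. The other is the nitrile, whose cyano group is C1 triple-bonded to N7. Right-hand side: one neutral molecule, a five-membered ring running C1, C5, N3, C8, N7 and back to C1. Two new bonds stand there: C5-C1 and C8-N7. C1-N7 is a triple bond on the left-hand side and a double bond on the right-hand side. The carbon-nitrogen triple bond of the ylide is also a double bond on the right-hand side, and both formal charges are gone. Now the group: it sits directly on C1, an atom whose bonds change. On the left-hand side that is the carbon of the cyano group, on the right-hand side the ring carbon between C5 and N7. In the methoxymethyl member the group is attached through its methylene carbon, which carries the oxygen; in the oxazol-2-yl member it is attached through the carbon between the oxygen and the nitrogen of its own ring.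

Which member has the lower, that is the more negative, reaction energy is said only for differences above 1.0 kcal/mol; a reaction energy is, for both members, the difference between the separate, relaxed molecules of the two sides, left-hand side subtracted from right-hand side; what is compared throughout is the reaction energy at B3LYP-D3(BJ)/def2-SVP in the gas phase; neither kind of energy has structures of its own: structures and harmonic frequencies are those of B3LYP-D3(BJ)/def2-SVP; each free energy is that of ideal gases at 1 atm and 298.15 K; a product that is one molecule has less free motion than the two reactants had, and only the free energy counts that loss of entropy.

The methoxymethyl member has a reaction energy of -64.4 kcal/mol in electronic energy, the oxazol-2-yl member one of -65.3 kcal/mol; neither is named as the lower, since 0.9 kcal/mol is too close to call.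

Taken in free energy, the reaction energy is -44.6 kcal/mol in the methoxymethyl member's case and -46.6 kcal/mol in the oxazol-2-yl member's; the two differ by 2.0 kcal/mol, with the oxazol-2-yl member the lower.

The difference, the oxazol-2-yl member's reaction energy less the methoxymethyl member's, is itself a reaction energy: that of a formal exchange, the oxazol-2-yl member's reaction run forwards and the methoxymethyl member's run backwards.

The step from electronic energy to free energy changes the reaction energy of the methoxymethyl member by +19.8 kcal/mol and that of the oxazol-2-yl member by +18.7 kcal/mol; the difference reads -0.9 kcal/mol in electronic energy and -2.0 kcal/mol in free energy and so changes by 1.1 kcal/mol.

In this class, where 38 pairs of 30 reactions are counted, by size, reaction energies shift by 18.7 kcal/mol in the median and differences change by 0.7 kcal/mol; eight in ten differences change by no more than 1.4 kcal/mol; a lower member can be named in electronic energy in 27 pairs: in free energy the same member is lower in 24, the other in 1, and the call is too close in 2; this pair was itself counted.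

On a further pair from this class, no correction is applied: the difference in electronic energy is taken over in free energy, and eight times out of ten that misses by 1.4 kcal/mol or less; in 24 of the 27 ranked pairs the lower member stays the same; one reaction energy alone shifts by 18.7 kcal/mol in the median, at least double the 0.7 kcal/mol of a difference; whether the harmonic treatment is right in itself, these counts do not say.

The rule, applied to this pair, misses by 1.1 kcal/mol, within the 1.4 kcal/mol allowed; in electronic energy no lower member can be named, while in free energy the oxazol-2-yl member lies lower.

How often such an estimate holds was counted on some computed cases of the class; for further cases it may hold less often.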